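Look at `C[C:6](C)=[N:1][C:3](N)=[C:8]=O` with me, and start with the groups. C6 carries two methyl groups and is doubly bonded to N1. N1 is singly bonded to C3, and C3 bears an amino group. C3 is also doubly bonded to C8, and C8 in turn is doubly bonded to a terminal oxygen. You have a chain, then: C6, N1, C3, C8, with alternating double and single bonds along it.

What has to happen to reach `C[C:6]1(C)[C:8](=O)[C:3](N)=[N:1]1`? The two ends of the chain must meet. C6-C8 forms, and that is the one new bond of the step. Around it the drawn bonds shift: C6-N1 drops to a single bond, C3-N1 rises to a double bond, and C3-C8 drops to a single bond. The oxygen on C8 stays doubly bonded, the methyl groups stay on C6, the amino group stays on C3. At the saddle point the reacting atoms form a ring of four atoms.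

The saddle point and the minima on both sides of it were optimised at B3LYP-D3(BJ)/def2-SVP; the two further levels are single points on those geometries. Two things are open. How high is the barrier? And how much does that number move when you change the level while keeping the geometries?

Before any energy, fix the convention: what follows is electronic energy at B3LYP-D3(BJ)/def2-SVP in the gas phase wherever nothing else is named, with each barrier counted from the minimum at the reactant end of the path.

Take the shifts one level after the other. What does the step to the M06-2X level do? Here in electronic energy in the gas phase, the change from B3LYP-D3(BJ)/def2-SVP to M06-2X/def2-TZVP//B3LYP-D3(BJ)/def2-SVP raises the barrier, counted from the minimum at the reactant end of the path, by 4.9 kcal/mol. And the step to the ωB97M-V level? There in electronic energy in the gas phase, the change from B3LYP-D3(BJ)/def2-SVP to ωB97M-V/def2-TZVP//B3LYP-D3(BJ)/def2-SVP raises the barrier, counted from the minimum at the reactant end of the path, by 2.3 kcal/mol.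

Now you can set the barriers themselves side by side, in the same order of levels: on the geometries optimised at B3LYP-D3(BJ)/def2-SVP, the saddle point's and those of the minima on both sides, the barrier in electronic energy above the minimum at the reactant end of the path in the gas phase comes to 22.0 kcal/mol at B3LYP-D3(BJ)/def2-SVP, 26.9 kcal/mol at M06-2X/def2-TZVP and 24.3 kcal/mol at ωB97M-V/def2-TZVP.

One question remains, namely where the ring-closed product lies relative to the open chain. At the level of the geometry the calculation finds a reaction energy of -12.8 kcal/mol in electronic energy between the minima at the two ends of the path at B3LYP-D3(BJ)/def2-SVP in the gas phase. The next level yields a reaction energy of -14.1 kcal/mol in electronic energy between the minima at the two ends of the path at M06-2X/def2-TZVP//B3LYP-D3(BJ)/def2-SVP in the gas phase. For the third level you get a reaction energy of -17.5 kcal/mol in electronic energy between the minima at the two ends of the path at ωB97M-V/def2-TZVP//B3LYP-D3(BJ)/def2-SVP in the gas phase.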